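What sits on the reacting atoms, and what can be read from the drawing alone? The step as drawn is `CC(=O)[N-:6]/[N+:7](C)=[N:1]/C1CC1.Br[C:5]#[CH:8]>>CC(=O)[N:6]1[N:7](C)[N:1](C2CC2)[C:5](Br)=[CH:8]1`. An acetyl group sits on N6, which carries the formal negative charge. A methyl group sits on N7, which carries the formal positive charge, and a cyclopropyl group sits on N1. At the other end, bromine sits on C5 and hydrogen on C8.

As drawn, from left to right, this step is a 1,3-dipolar cycloaddition of an azimine to an alkyne.

Partner A is `CC(=O)[N-:6]/[N+:7](C)=[N:1]/C1CC1`, which bears N1, N6 and N7, and partner B is `[CH:8]#[C:5]Br`, which bears C5 and C8. Two bonds have to form: N1-C5 and N6-C8. Drawn double, N1-N7 drops to a single bond, and C5-C8, drawn triple, drops to a double bond. The product holds a five-membered ring of three nitrogens and two carbons.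

What might one expect from these structures alone? The forecaster reasoned that the acetyl group tempered N6 but left it the terminus with the most available lone-pair density. C8 should be unencumbered, and N1-C5 should be reluctant, with a cyclopropyl group on one end and bromine on the other. The forecaster judged that N6-C8 would be further along than N1-C5 at the transition state and would be the shorter of the two. On the barrier, the forecaster reasoned that a reactive, charge-separated dipole should ease the climb, while the bending of the alkyne and the acetyl group should oppose it.

What does the saddle point look like? The optimised structure has lengths of 2.29 Å for N1-C5 and 2.12 Å for N6-C8 at the transition state. The forecast of 2.35 Å for N1-C5 came out 0.06 Å too long, which counts as a hit. The forecast of 2.15 Å for N6-C8 came out 0.03 Å too long, which counts as a hit.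

Lengths alone leave open how far each forming bond has come. Charges are IAO charges and bond orders are Wiberg bond orders in the IAO basis, at B3LYP-D3(BJ)/def2-SVP. The calculation finds N1-C5 with a bond order of 0.26 at the transition state and N6-C8 with a bond order of 0.32. N1-C5 stands at 23% of its change in bond order, and N6-C8 stands at 29% of its change in bond order. What of the motion across the saddle? The structure has a single imaginary frequency of 306i cm-1. N1-C5 makes up 57% of the stretching of the two forming bonds in the imaginary mode, and N6-C8 makes up 43% of the stretching of the two forming bonds in the imaginary mode. The blind forecast that N6-C8 would be further along than N1-C5 at the transition state has the numbers leaning in its favour: the lengths and bond orders put N6-C8 ahead, though not by enough on every measure for a firm call.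

And the two bonds that lose order? The saddle point has N1-N7 with a bond order of 1.40 at the transition state and C5-C8 with a bond order of 2.48.

Where does this point lie between reactants and product? The two forming bonds have made 26% of their change in bond order on average, and the saddle point is early. Does the path pause anywhere on the way? The path has a single stage.

Which partner gives electrons? Partner A has given up 0.07 e of charge at the transition state, and partner B has taken up 0.07 e of charge at the transition state.

How high is the climb? The level is PBE0-D3(BJ)/def2-TZVP//B3LYP-D3(BJ)/def2-SVP in the gas phase and the energies are given in electronic energy, unless something else is named; a barrier is counted from the separated molecules. The calculation yields a barrier in electronic energy above the separated molecules at PBE0-D3(BJ)/def2-TZVP//B3LYP-D3(BJ)/def2-SVP in the gas phase that comes to 10.4 kcal/mol. The blind forecast of 16.0 kcal/mol for the barrier in electronic energy above the separated molecules at PBE0-D3(BJ)/def2-TZVP//B3LYP-D3(BJ)/def2-SVP in the gas phase came out 5.6 kcal/mol too high.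

What does it cost to bend each partner into shape? The electronic distortion energy of partner A at B3LYP-D3(BJ)/def2-SVP in the gas phase, 6.1 kcal/mol, is smaller than that of partner B, 11.7 kcal/mol. Against that cost stands an electronic interaction energy of -11.1 kcal/mol between the two distorted partners at the transition state at B3LYP-D3(BJ)/def2-SVP in the gas phase.

Where does the step end? It closes with a reaction energy of -67.8 kcal/mol in electronic energy between the separate, relaxed molecules of the two sides at PBE0-D3(BJ)/def2-TZVP//B3LYP-D3(BJ)/def2-SVP in the gas phase.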